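A: The forecaster could see the structures, the bonds that change, the level, the medium and what was asked. It could see no number of the calculation. The step as drawn is `CC([C@H](N[C@@H](c1cc[c:9]([cH:1][cH:6]1)OC)c1nnnn1C1CCCCC1)C(O)=O)C.[CH3:4]>>[C@@H](C(C)C)(N[C@@H](C1[CH:6][C@H:1]([C:9](=CC=1)OC)[CH3:4])c1n(nnn1)C1CCCCC1)C(O)=O`

B: What kind of step is that?

A: As drawn, the step is an attack of a small carbon radical on a carbon of a six-membered aromatic ring.

B: Which atoms should I watch?

A: C1 gains the methyl carbon C4, and C1-C4 forms. C1 lies between C6 and C9, and C9 carries the methoxy group. In the product, C1-C6 and C9-C1 are both drawn as single bonds, and C6 is drawn as the radical centre.

B: How did the forecaster reach a barrier from that?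

A: The forecaster reasoned that the new carbon-carbon sigma bond would repay what the ring gives up. An early transition state should therefore result. The forecaster judged the methyl radical to be nearly neutral, and it expected small polar effects.

B: And the methoxy group beside C1?

A: The forecaster thought that the effects of that group would roughly cancel. The barrier should then stay close to that of methyl addition to an unsubstituted benzene ring. The large molecule might lower it slightly by attracting the incoming radical.

B: What about the forming bond?

A: The forecaster expected C1-C4 to stand well beyond a normal single bond. It reasoned that no substituent effect would shift that length much.

B: On what footing do the numbers stand?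

A: For this step, gas-phase electronic energy is meant, counted from the isolated molecules, where nothing else is named. Behind the energies and structures stands OrbMol v2 (a neural network potential).

B: How high is the barrier?

A: The step comes with a 7.3 kcal/mol barrier. The blind guess of 8.5 kcal/mol for the barrier lay 1.2 kcal/mol too high. The barrier is that of one starting conformer.

B: And the energy of the step as a whole?

A: The calculation shows a reaction energy of -19.1 kcal/mol between the separate, relaxed molecules of both sides.

B: What do the ring bonds at C1 look like?

A: The ring shows C1-C6 measuring 1.38 Å at the reactant end, beside C9-C1 at 1.40 Å at the reactant end. The next pair is a C1-C6 distance of 1.40 Å in the transition state and a C9-C1 distance of 1.42 Å at the saddle. The third pair is a C1-C6 distance of 1.50 Å at the product end and a C9-C1 distance of 1.50 Å at the product end of the path.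

B: And the new bond?

A: The optimised structure shows C1-C4 of length 1.54 Å at the path's product end. Beside it stands a C1-C4 distance of 2.19 Å at the saddle point. The forecast of 2.29 Å for C1-C4 turned out 0.10 Å too long. The potential mimics ωB97M-V/def2-TZVPD. The energy of the separated reactants was raised by four tenths of a kcal/mol, a correction fitted to DFT on like steps.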